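`[CH2:6]1[CH2:3][CH2:1][CH2:5][N:7]([C@@H:4]1[c:2]1n[nH]c(-c2ccccc2)c1)S(=O)(=O)c1ccc(S(Nc2nccs2)(=O)=O)c(F)c1`

A: Every bond stays in place across this step, and C4 keeps its configuration on both sides of it. Here is the molecule: `[CH2:6]1[CH2:3][CH2:1][CH2:5][N:7]([C@@H:4]1[c:2]1n[nH]c(-c2ccccc2)c1)S(=O)(=O)c1ccc(S(Nc2nccs2)(=O)=O)c(F)c1`.

B: The moving part is the piperidine ring, C5-C1-C3-C6-C4-N7. N7 carries a sulfonyl group that leads to a benzene ring, and that benzene ring bears another sulfonyl group at its opposite position, with a fluorine beside it. The nitrogen of this other sulfonyl group holds a thiazole ring. C4 carries a pyrazole through C2, and the pyrazole bears a phenyl ring on the carbon next to its hydrogen-bearing nitrogen.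

A: The energies and structures were obtained with a neural network potential named OrbMol v2.

B: The turning happens about the ring bonds, and the sulfonyl group and the pyrazole ride along on the neighbouring atoms N7 and C4.

A: The step is a piperidine ring passing out of its chair.

B: Where does the pyrazole sit at the outset, and is that chair the lower one?

A: The chair is the one in which C2 on C4 is axial. The path starts from this chair, which need not be the lower one.

B: What shape does the ring reach?

A: The ring begins as a chair and finishes as a twist-boat.

B: Does the path go on to the other chair?

A: The opposite chair lies beyond this step and was left out.

B: How strongly is the ring puckered along the way, and what happens around N7, the atom that holds the sulfonyl group?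

A: At the saddle point the total pucker of the ring comes to 0.55 Å; it is 0.55 Å in the chair and 0.74 Å in the twist-boat. The sum of the three bond angles at N7 reads 360° at the saddle point, against about 360° in the chair and about 360° in the twist-boat.

B: How far up does the saddle point lie?

A: Barriers start from the first minimum, as gas-phase electronic energy, if nothing else is said. The ring crosses an 8.8 kcal/mol barrier in electronic energy. A single initial conformer stands behind the barrier.

B: What happens once vibrations and temperature enter?

A: The ring then faces a barrier of 8.8 kcal/mol in free energy at 298 K, low modes treated after Grimme.

B: And where does the step end?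

A: The second minimum sits 4.2 kcal/mol above the first in electronic energy. In free energy at 298 K the end lies at 4.0 kcal/mol against the start.

B: How far is the climb from the end back to the saddle point?

A: The twist-boat sits under a return barrier of 4.6 kcal/mol in electronic energy.

B: The potential imitates ωB97M-V/def2-TZVPD.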